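I look at the groups on the reacting atoms before anything else. The drawing is `CCC/[CH:1]=[CH:9]/[C:3](C)=[N+:4]=[N-:6]>>CCC[C@H:1]1[CH:9]=[C:3](C)[N:4]=[N:6]1`. C1 carries a propyl chain and one hydrogen. C9 carries one hydrogen and stands between C1 and C3. C3 carries a methyl group and the diazo unit. In that unit N4 bears the formal positive charge and N6 the formal negative charge, and N6 is the open end.

As drawn, from left to right, this step is a 1,5-electrocyclisation of a vinyldiazo compound to a 3H-pyrazole.

Now the bookkeeping. C1-N6 forms, and it is the one new bond as drawn. The product `CCC[C@H:1]1[CH:9]=[C:3](C)[N:4]=[N:6]1` holds a five-membered ring. I take the remaining bonds one at a time. C1-C9 drops to a single bond. C9-C3 rises to a double bond. C3-N4 drops to a single bond. N4-N6 is drawn double on both sides, and I leave it to the calculation.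

That gives me my questions. How long is the new bond at the saddle point? How far has it come? What are the bonds along the chain doing by then? Does charge pile up on either end of the closing bond? How high is the climb, and where does the step end?

I begin with the geometry. The optimised structure has C1-N6 measuring 2.23 Å at the transition state, and the path ends with C1-N6 measuring 1.48 Å at the product end of the path.

Next I need a measure of bonding. The bond orders are of Wiberg's kind, in the IAO basis and the charges are IAO charges, at B3LYP-D3(BJ)/def2-SVP. For the new bond I read a bond order of 0.42 for C1-N6 at the transition state. C1-N6 has made 37% of its change in bond order.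

I move along the chain. The carbon part has a bond order of 1.42 for C1-C9 and a bond order of 1.43 for C9-C3. The nitrogen end has a bond order of 1.22 for C3-N4 and a bond order of 2.08 for N4-N6.

Now the charges on the two ends of the closing bond. The path opens with C1 with a charge of -0.16 e at the reactant end of the path and N6 with a charge of -0.14 e. Next come C1 with a charge of -0.16 e at the transition state and N6 with a charge of -0.13 e.

Where does this structure lie between reactant and product? The transition state is early. And the path as a whole? The path has a single stage.

That settles the structure, so I turn to energies. Energies are given in free energy (harmonic, 1 M) at PBE0-D3(BJ)/def2-SVP//B3LYP-D3(BJ)/def2-SVP in the gas phase and a barrier is counted from the minimum at the reactant end of the path, unless something else is named. The climb comes out as a barrier of 23.7 kcal/mol at PBE0-D3(BJ)/def2-SVP//B3LYP-D3(BJ)/def2-SVP in the gas phase, in free energy (harmonic, 1 M), above the minimum at the reactant end of the path. For the end of the step, I take a -10.0 kcal/mol reaction energy at PBE0-D3(BJ)/def2-SVP//B3LYP-D3(BJ)/def2-SVP in the gas phase, in free energy (harmonic, 1 M), between the minima at the two ends of the path.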